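`N[C@@H:4]([CH:9]=O)[C:1](O)=[O:6]`

I start with the ring. Four atoms carry the whole change: C4, C9, O6 and C1. At the saddle point they close into a ring of four atoms, and every bond that changes lies on its edge.

I read the reactant, `N[C@@H:4]([CH:9]=O)[C:1](O)=[O:6]`. C4 bears the amino group, the formyl carbon C9 and the carboxyl carbon C1. O6 is the doubly bonded oxygen on C1. Now the product, `N/[CH:4]=[C:1](\O)[O:6][CH:9]=O`. The formyl group has left C4 and sits on O6. That fixes the bookkeeping. C4-C9 breaks. C9-O6 forms. C4-C1 rises to a double bond. C1-O6 drops to a single bond. I commit to that: a formyl group walks from carbon to oxygen, across the carboxyl carbon, in the same step.

Next I need an energy, and with it a convention. I settle it now: unless something else is named, an energy here is an electronic energy at B3LYP-D3(BJ)/def2-SVP in the gas phase, and a barrier is counted from the minimum at the reactant end of the path. The saddle point and the minima on both sides were optimised there; every other level is a single point on those geometries.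

What is open? How high is the climb to this four-membered saddle point? How does the number move when the dispersion term is left out of the functional? What does a different functional with the other basis set give? Does the reaction energy move along with it?

I take the barriers. For the geometry's own level the calculation gives a barrier of 51.1 kcal/mol in electronic energy above the minimum at the reactant end of the path at B3LYP-D3(BJ)/def2-SVP in the gas phase. Then the same functional, stripped of its dispersion term: the calculation gives a barrier of 51.0 kcal/mol in electronic energy above the minimum at the reactant end of the path at B3LYP/def2-SVP//B3LYP-D3(BJ)/def2-SVP in the gas phase. Then the next functional, where the calculation gives a barrier of 51.1 kcal/mol in electronic energy above the minimum at the reactant end of the path at M06-2X/def2-TZVP//B3LYP-D3(BJ)/def2-SVP in the gas phase. Then the third one, where the calculation gives a barrier of 53.0 kcal/mol in electronic energy above the minimum at the reactant end of the path at ωB97M-V/def2-TZVP//B3LYP-D3(BJ)/def2-SVP in the gas phase.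

Now the reaction energies, same order of levels. The geometry's own level yields a reaction energy of 9.8 kcal/mol in electronic energy between the minima at the two ends of the path at B3LYP-D3(BJ)/def2-SVP in the gas phase. The variant that lacks the dispersion term yields a reaction energy of 8.9 kcal/mol in electronic energy between the minima at the two ends of the path at B3LYP/def2-SVP//B3LYP-D3(BJ)/def2-SVP in the gas phase. The next functional yields a reaction energy of 9.8 kcal/mol in electronic energy between the minima at the two ends of the path at M06-2X/def2-TZVP//B3LYP-D3(BJ)/def2-SVP in the gas phase. The third yields a reaction energy of 12.8 kcal/mol in electronic energy between the minima at the two ends of the path at ωB97M-V/def2-TZVP//B3LYP-D3(BJ)/def2-SVP in the gas phase.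

Only the shifts of the barrier remain, each held against the geometry's own level. According to the calculation, going from B3LYP-D3(BJ)/def2-SVP to B3LYP/def2-SVP//B3LYP-D3(BJ)/def2-SVP, in electronic energy in the gas phase, moves the barrier, counted from the minimum at the reactant end of the path, by 0.1 kcal/mol, which counts as about the same. I move on to the second comparison, where going from B3LYP-D3(BJ)/def2-SVP to M06-2X/def2-TZVP//B3LYP-D3(BJ)/def2-SVP, in electronic energy in the gas phase, moves the barrier, counted from the minimum at the reactant end of the path, by 0.1 kcal/mol, which counts as about the same. For the third comparison the calculation says that going from B3LYP-D3(BJ)/def2-SVP to ωB97M-V/def2-TZVP//B3LYP-D3(BJ)/def2-SVP, in electronic energy in the gas phase, raises the barrier, counted from the minimum at the reactant end of the path, by 2.0 kcal/mol.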